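`CCC[C:1]#[N+:5][S-:4].FC(F)[C:2]#[CH:9]`

A propyl group sits on C1 of `CCC[C:1]#[N+:5][S-:4]`, and C1 is triply bonded to N5, which bears a formal positive charge; S4, bonded to N5, bears a formal negative charge. In `[CH:9]#[C:2]C(F)F`, a difluoromethyl group sits on C2, and C9 carries a hydrogen. The step as drawn is `CCC[C:1]#[N+:5][S-:4].FC(F)[C:2]#[CH:9]>>CCC[c:1]1[n:5][s:4][c:2](C(F)F)[cH:9]1`. As drawn, from left to right, this step is a 1,3-dipolar cycloaddition of a nitrile sulfide to an alkyne. The new bonds are C1-C9 and S4-C2. The product `CCCc1cc(C(F)F)sn1` holds a five-membered ring.

The forecaster reasoned that such a dipole is reactive and that its cycloadditions should be fast. The difluoromethyl group was thought to lower the unoccupied orbital of the alkyne and help the filled orbital of the dipole interact. The propyl group was expected to do little. The forecaster judged that the bending cost would stay moderate. The forecaster expected a negative reaction energy because two pi bonds, one of them in an unstable dipole, would be traded for two new single bonds. It reasoned that the stabilised new ring would help. The forecaster thought that the weak carbon-sulfur bond would temper the energy released.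

How high is the climb to the saddle point? For the energies, the level is ωB97M-V/def2-TZVP//B3LYP-D3(BJ)/def2-SVP in the gas phase and the energies are given in electronic energy, unless something else is named; a barrier is counted from the separated molecules. The calculation places the step at an 8.5 kcal/mol barrier in electronic energy above the separated molecules at ωB97M-V/def2-TZVP//B3LYP-D3(BJ)/def2-SVP in the gas phase. The blind forecast of 13.0 kcal/mol for the barrier in electronic energy above the separated molecules at ωB97M-V/def2-TZVP//B3LYP-D3(BJ)/def2-SVP in the gas phase lies 4.5 kcal/mol over the calculated value.

Zero-point energy is the vibrational energy that a molecule retains even at its lowest vibrational level. With this term included, the step has a 9.1 kcal/mol barrier in electronic energy with zero-point energy above the separated molecules at ωB97M-V/def2-TZVP//B3LYP-D3(BJ)/def2-SVP in the gas phase. Enthalpy comes next, with an 8.8 kcal/mol barrier in enthalpy above the separated molecules at ωB97M-V/def2-TZVP//B3LYP-D3(BJ)/def2-SVP in the gas phase. The harmonic treatment of free energy gives a 21.2 kcal/mol barrier in free energy (harmonic, 1 atm) above the separated molecules at ωB97M-V/def2-TZVP//B3LYP-D3(BJ)/def2-SVP in the gas phase. Going from electronic energy to free energy (harmonic, 1 atm) at B3LYP-D3(BJ)/def2-SVP in the gas phase raises the barrier, counted from the separated molecules, by 12.7 kcal/mol. Treating the low modes after Grimme leads to a 22.2 kcal/mol barrier in free energy (low modes after Grimme, 1 atm) above the separated molecules at ωB97M-V/def2-TZVP//B3LYP-D3(BJ)/def2-SVP in the gas phase. The other standard state gives a 19.3 kcal/mol barrier in free energy (harmonic, 1 M) above the separated molecules at ωB97M-V/def2-TZVP//B3LYP-D3(BJ)/def2-SVP in the gas phase. With the low modes treated after Grimme, the same standard state gives a 20.3 kcal/mol barrier in free energy (low modes after Grimme, 1 M) above the separated molecules at ωB97M-V/def2-TZVP//B3LYP-D3(BJ)/def2-SVP in the gas phase.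

The last question is where the step leads. The calculation finds a reaction energy in electronic energy between the minima at the two ends of the path at B3LYP-D3(BJ)/def2-SVP in the gas phase that comes to -74.3 kcal/mol. The step has a reaction energy in electronic energy between the minima at the two ends of the path at ωB97M-V/def2-TZVP//B3LYP-D3(BJ)/def2-SVP in the gas phase that comes to -81.0 kcal/mol. It also has a reaction energy in electronic energy between the separate, relaxed molecules of the two sides at ωB97M-V/def2-TZVP//B3LYP-D3(BJ)/def2-SVP in the gas phase that comes to -88.0 kcal/mol. The blind forecast of -70.0 kcal/mol for the reaction energy in electronic energy between the separate, relaxed molecules of the two sides at ωB97M-V/def2-TZVP//B3LYP-D3(BJ)/def2-SVP in the gas phase lies 18.0 kcal/mol over the calculated value.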